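At the reactant end of the path, before any bond has started to change, two molecules are present and no bond joins them. The step is drawn as `C[N+:9](=[CH2:2])[N-:4]C(=O)C(F)(F)F.Cl[C:8]#[CH:5]>>C[N:9]1[CH2:2][C:8](Cl)=[CH:5][N:4]1C(=O)C(F)(F)F`. As drawn, from left to right, this step is a 1,3-dipolar cycloaddition of an azomethine imine to an alkyne.

The azomethine imine `C[N+:9](=[CH2:2])[N-:4]C(=O)C(F)(F)F` brings a chain of three reacting atoms: C2, N9 and N4. C2 is a methylene carbon with two hydrogens, and it is joined by a double bond to N9. N9 carries the formal positive charge and a methyl group. N4 stands on N9 through a single bond and carries the formal negative charge. It also bears a trifluoroacetyl group, so a carbonyl carbon sits directly on N4, and the three fluorines sit on the carbon next to that carbonyl carbon.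

The alkyne `Cl[C:8]#[CH:5]` brings two reacting atoms, C8 and C5, joined by a triple bond. C8 bears a chlorine atom and C5 bears one hydrogen.

Two bonds form between these molecules, one at each end of the three-atom chain. C2-C8 joins the methylene carbon to the chlorine-bearing alkyne carbon. N4-C5 joins the acylated nitrogen to the hydrogen-bearing alkyne carbon. Inside the two molecules, C2-N9 drops to a single bond. C8-C5, drawn triple in the alkyne, is drawn double in the product. Neither of these two connections is severed, and the nitrogen-nitrogen bond is present at both ends of the step.

The product is `C[N:9]1[CH2:2][C:8](Cl)=[CH:5][N:4]1C(=O)C(F)(F)F`, which contains a five-membered ring. Going round it, the ring atoms run N9, C2, C8, C5, N4 and back to N9. Every group seen at the start is still in its place. The methyl group stands on N9 and the trifluoroacetyl group on N4, and neither nitrogen carries a formal charge as drawn. C2 is now a ring methylene between N9 and C8. The chlorine atom stands on C8, the hydrogen stands on C5, and the ring double bond lies between those two carbons, with C5 attached directly to N4.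

Counted from the complex of the two partners, the energies are electronic, at B3LYP-D3(BJ)/def2-SVP in the gas phase; how far a bond has come is measured by the share made of its change in Wiberg bond order from end to end of the path. This step's barrier is 10.9 kcal/mol and its reaction energy -62.1 kcal/mol. The saddle point has C2-C8 at 2.22 Å (bond order 0.30) and N4-C5 at 2.34 Å (bond order 0.23). The 57 steps of its class, computed alike, have a median of 24% for how far the two forming bonds have come at the saddle point, and eight of ten lie between 23% and 26%; here it is 25% on the mean: this step lies at the upper edge of that span. Halved at the median of their reaction energies, -58.7 kcal/mol, these steps show a median of 24% at the saddle points of the more downhill half and of 25% in the other half: in this class the two halves do not part clearly; this step is of the more downhill half. Three classes computed alike, in the order of their median reaction energies, each with that median and with the median of how far the bonds have come at its saddle points: this step's class, 57 steps: -58.7 kcal/mol, 24%; a transfer of two hydrogens from an amine borane to an imine, 36 steps: -19.1 kcal/mol, 38%; a retro-hetero-Diels-Alder loss of carbon dioxide from a 3,6-dihydro-2-pyranone to a diene, 409 steps: -0.4 kcal/mol, 53%.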